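The bonds to be made and broken are read off the labelled reaction `c1cncc([N+:1]([CH-:3][CH:7]=[CH2:5])=[CH2:8])c1>>c1cncc([N:1]2[CH:3]=[CH:7][CH2:5][CH2:8]2)c1`. The step drawn here, read from left to right, is a 1,5-electrocyclisation of a C-vinyl azomethine ylide. The reactant is a neutral molecule that carries two opposite formal charges: N1 bears the positive charge and C3 the negative one. N1 has three neighbours. It is joined to C8 by a double bond, to C3 by a single bond, and to a carbon atom of a pyridine ring by a single bond; that carbon stands meta to the pyridine nitrogen. C3 bears one hydrogen and is singly bonded to C7. C7 also bears one hydrogen and is doubly bonded to C5. C5 and C8 are methylene ends, each with two hydrogens and no other substituent. The reacting atoms form an open chain of five, in the order C8, N1, C3, C7, C5, with a methylene group at each end. One new sigma bond is needed: C8-C5 forms and joins those two ends. No bond breaks outright. Three bonds change their drawn order in the same step: N1-C8 drops to a single bond, C3-C7 rises to a double bond, and C7-C5 drops to a single bond. The product contains a new five-membered ring made of N1, C3, C7, C5 and C8, with its one double bond between C3 and C7. N1 is now neutral and keeps the pyridine ring as its substituent, while C5 and C8 are ring methylene groups. Barriers from the reactant at its lowest located minimum, in electronic energy, in the gas phase, on geometries optimised at B3LYP-D3(BJ)/def2-SVP. Between B3LYP-D3(BJ)/def2-SVP and B3LYP-D3(BJ)/def2-TZVP this step's barrier moves by +0.7 kcal/mol: from 8.7 kcal/mol to 9.4 kcal/mol. Among the 93 steps of its class computed alike the median move is +0.5 kcal/mol; between +0.3 kcal/mol and +1.0 kcal/mol lie eight of ten: this step lies inside that span. A small median move, +0.5 kcal/mol: what counts on a next step of this class computed alike is the allowance, 0.5 kcal/mol around the barrier at B3LYP-D3(BJ)/def2-SVP with the median added: it held in eight of ten or more of these steps. This step's own sum, 9.2 kcal/mol, misses its barrier at B3LYP-D3(BJ)/def2-TZVP by 0.2 kcal/mol: within the allowance; taken as it is, the barrier at B3LYP-D3(BJ)/def2-SVP misses that at B3LYP-D3(BJ)/def2-TZVP by 0.7 kcal/mol; this step is one of the 93 steps counted.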